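`[CH2:4]=[N+:5]=[N-:6].FC(F)[C:1]#[CH:3]>>FC(F)[C:1]1=[CH:3][N:6]=[N:5][CH2:4]1`

`C[Si](C)(C)[CH:4]=[N+:5]=[N-:6].FC(F)[C:1]#[CH:3]>>C[Si](C)(C)[C@@H:4]1[N:5]=[N:6][CH:3]=[C:1]1C(F)F`

Each of the two reactions drawn here, read from left to right, is a 1,3-dipolar cycloaddition of a diazo compound to an alkyne.

Single change between the two structures: one of the two hydrogens on C4 in the hydrogen member is a trimethylsilyl group in the trimethylsilyl member. Everything else in the drawings is identical. The diazo partner is diazomethane in the hydrogen member and trimethylsilyldiazomethane in the trimethylsilyl member: a chain C4, N5, N6, with the formal plus charge on N5 and the formal minus charge on N6. The other partner is the same in both: a terminal alkyne, C1 triple-bonded to C3, with a difluoromethyl group on C1 and a hydrogen on C3.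

Bonds, the same for both members: two bonds form, C4-C1 and N6-C3, closing a ring of five atoms. Nothing is drawn as breaking. C4-N5 drops to a single bond, and C1-C3, triple in the alkyne, is double in the product. Note for later: the silicon is attached directly to C4, an atom that gains a bond, so the changed group sits on a reacting atom itself.

Both products are neutral five-membered rings with a nitrogen-nitrogen double bond and the difluoromethyl group on C1. C4 carries two hydrogens in the hydrogen member's product, and one hydrogen plus the trimethylsilyl group in the trimethylsilyl member's product, drawn as one stereoisomer.

Every barrier below is an electronic energy at B3LYP-D3(BJ)/def2-SVP; the two barriers have one kind of zero: the separated molecules; no structure is optimised anew in the solvent model: the geometries are the gas-phase ones; at 1.0 kcal/mol or less a gap counts as too close to call.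

For the hydrogen member the barrier in the gas phase is 7.1 kcal/mol, for the trimethylsilyl member it is 5.3 kcal/mol; between the two lies a gap of 1.8 kcal/mol, the trimethylsilyl member being the lower.

In a conductor-like polarizable continuum model of toluene the calculation gives 8.1 kcal/mol for the hydrogen member and 6.5 kcal/mol for the trimethylsilyl member; the trimethylsilyl member's is the lower by 1.6 kcal/mol.

The barriers move by +1.0 kcal/mol for the hydrogen member and by +1.2 kcal/mol for the trimethylsilyl member between the gas phase and the conductor-like model of toluene; the gap between the two, counted as the trimethylsilyl member's barrier less the hydrogen member's, changes from -1.8 kcal/mol to -1.6 kcal/mol, by 0.2 kcal/mol.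

With 326 pairs of 312 reactions of this class counted, 0.9 kcal/mol is the median size of a barrier's move and 0.3 kcal/mol that of a gap's; eight of ten gaps move by 0.7 kcal/mol or less; of the 225 pairs whose gap is called in the gas phase, the order is kept in the conductor-like model of toluene by 211, turned round by none and too close to call for 14; this pair is one of those counted.

Should a further pair of this class come up, what the gap is in the gas phase serves as the estimate in the conductor-like model of toluene, and 0.7 kcal/mol is what eight of ten keep within; a single barrier is another matter: its median move, 0.9 kcal/mol, is at least twice the gap's, 0.3 kcal/mol; none of these numbers says how accurate the continuum model is.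

Here the gap moves by 0.2 kcal/mol and so lies within the 0.7 kcal/mol that eight of ten keep; the pair's order holds: the trimethylsilyl member has the lower barrier in the gas phase and in the conductor-like model of toluene.

How often such an estimate holds was counted on some computed cases of the class; for further cases it may hold less often.

Outside that comparison, on the same geometries, the more reliable ωB97M-V/def2-TZVP gives gas-phase barriers of 10.7 kcal/mol for the hydrogen member and 11.8 kcal/mol for the trimethylsilyl member. By those values the hydrogen member has the lower barrier, the reverse of the order found above. In toluene, by the same solvent shifts as above, they become 11.7 kcal/mol for the hydrogen member and 13.0 kcal/mol for the trimethylsilyl member, so there the hydrogen member has the lower barrier, the reverse of the order found above.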